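The bonds to be made and broken in `C[C:4]([CH3:5])=[CH:3][N-:6][N+:10]#[C:2]C1OCCO1>>C[C:4](=[CH2:5])/[CH:3]=[N:6]\[N:10]=[CH:2]\C1OCCO1` are H5-C2, which forms, and H5-C5, which breaks. The step drawn here, read from left to right, is a [1,6] shift of hydrogen from a methyl group, cis to the dipole on the far carbon of the vinyl group, to the nitrile carbon of an N-vinyl nitrile imine, giving an azine. This shift is one of two rival steps of this nitrile imine, and this calculation does not show it to beat the other, ring closure to a 4H-pyrazole. On the left stands the nitrile imine `C[C:4]([CH3:5])=[CH:3][N-:6][N+:10]#[C:2]C1OCCO1`, built on a chain that runs from C4 through C3, N6 and N10 to C2. It carries a formal negative charge on N6 and a formal positive charge on N10, with a triple bond between N10 and C2 at one end of the chain and a double bond between C4 and C3 at the other. C4 bears two methyl groups, one of which is C5, with H5 among its three hydrogens, and C3 bears one hydrogen. C2 bears no hydrogen; its one substituent is a five-membered ring of three carbons and two oxygens, attached through the ring carbon that stands between both oxygens. On the right stands the azine `[CH2:5]=[C:4](C)/[CH:3]=[N:6]\[N:10]=[CH:2]\C1OCCO1`, which has no formal charge. C2 now bears the former H5 beside that ring, and N10-C2 is a double bond. C3-N6 rises to a double bond, C4-C3 drops to a single bond, and C5-C4 rises to a double bond. C5 is now a methylene end. Each reaction energy is taken between the reactant and the product, each at its lowest located minimum; both levels are run on one set of geometries, from B3LYP-D3(BJ)/def2-SVP; electronic energies in the gas phase are used throughout. From B3LYP-D3(BJ)/def2-SVP to ωB97M-V/def2-TZVP this step's reaction energy goes from -18.3 kcal/mol to -23.6 kcal/mol; that is a shift of -5.3 kcal/mol. Among the 99 steps counted for this class, the same change of level shifts the reaction energy by -7.2 kcal/mol in the median, by -8.6 kcal/mol to -5.9 kcal/mol in eight of ten; this step, one of those counted, lies over that span. For a further step of this class, take 7.2 kcal/mol off its reaction energy at B3LYP-D3(BJ)/def2-SVP to estimate the one at ωB97M-V/def2-TZVP, give or take 1.4 kcal/mol (how far that span reaches from its median); the margin is on the shift between the two levels alone, not on how accurate either level is. Applied to this step, the rule turns -18.3 kcal/mol into -25.5 kcal/mol (less 7.2 kcal/mol), against -23.6 kcal/mol at ωB97M-V/def2-TZVP, a gap of 1.9 kcal/mol, outside the margin; if the 7.2 kcal/mol is left out, the gap comes to 5.3 kcal/mol.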